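`CO[C:8](C)=[C:2]=O.CC(C)(C)[CH:3]=[O:6]`

Which of the bonds C8-C3, C2-O6, C8-C2 and C3-O6 have to be made, and which have to give up a double bond, in `CO[C:8](C)=[C:2]=O.CC(C)(C)[CH:3]=[O:6]>>CO[C@:8]1(C)[C:2](=O)[O:6][C@H:3]1C(C)(C)C`? The step drawn here, read from left to right, is a [2+2] cycloaddition of a ketene with a carbonyl compound to a beta-lactone.

What stands on the left side? Two separate molecules. The ketene `CO[C:8](C)=[C:2]=O` has its carbon-carbon double bond between C8 and C2. The carbonyl compound `CC(C)(C)[CH:3]=[O:6]` is an aldehyde, with its double bond between C3 and O6.

What stands on the right side? One molecule, the beta-lactone `CO[C@]1(C)C(=O)O[C@H]1C(C)(C)C`, which contains a four-membered ring.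

Which bonds are new on the product side? Two bonds form. C8-C3 joins a carbon of the ketene to the aldehyde carbon. C2-O6 joins the other carbon of the ketene to the aldehyde oxygen. These two new bonds close the ring, which runs through C8, C2, O6 and C3.

What has gone from the left side? Two double bonds: C8-C2 drops to a single bond, and C3-O6 drops to a single bond.

What sits at the reacting atoms? C8 carries a methoxy group and a methyl group. C3 carries a tert-butyl group and a hydrogen. In the product, C8 and C3 are both stereocentres, and the drawing gives a definite configuration at each.

The geometries, the harmonic frequencies and the energies all come from one level, B3LYP-D3(BJ)/def2-SVP in the gas phase; in this class two molecules become one; both reaction energies are taken between the separate, relaxed molecules of the two sides, the reactant side's energy being taken off the product side's. This step has an electronic reaction energy of -38.8 kcal/mol; with zero-point energy it stands at -34.0 kcal/mol: a correction of +4.8 kcal/mol. Zero-point energy is what vibrations hold even at absolute zero; two molecules end as one, so free motion has turned into further vibrations, and the product side holds more zero-point energy. For the 22,029 computed steps of whatever class in which two molecules become one, the largest with 28 non-hydrogen atoms, the corrections have their median at +4.5 kcal/mol; +3.4 kcal/mol to +5.6 kcal/mol holds four in five; where no class is known, add 4.5 kcal/mol to the electronic reaction energy and keep a margin of 1.1 kcal/mol. That margin comes from the classes counted, most of them cycloadditions, and holds less often outside them. Within the class, over 383 counted steps, the correction has its median at +4.8 kcal/mol; +4.2 kcal/mol to +5.2 kcal/mol holds four of five; this step lies inside that range. With the class known, add 4.8 kcal/mol to a further step's electronic reaction energy to get the one with zero-point energy, with a margin of 0.6 kcal/mol (how far that range reaches from its median); it is the correction's spread that the margin measures: how accurate the reaction energy is at this level is another matter. On this step, by the count of molecules alone, -38.8 kcal/mol plus 4.5 kcal/mol gives -34.3 kcal/mol, 0.3 kcal/mol from the computed -34.0 kcal/mol: inside the count's margin of 1.1 kcal/mol. The class's rule on this step: -38.8 kcal/mol plus 4.8 kcal/mol gives -34.0 kcal/mol, which is the computed value to the tenth; the nearer estimate is the class's.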